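Student: What changes between the two sides of this step, atom by atom?

Tutor: Start with the groups on and next to the reacting atoms, as the drawing gives them: `CS/[CH:5]=[CH:2]/[CH:1]=[CH2:4].CN(C)C(=O)[C:8]#[CH:9]>>CS[C@H:5]1[CH:2]=[CH:1][CH2:4][C:8](C(=O)N(C)C)=[CH:9]1`. The step drawn here, read from left to right, is a Diels-Alder reaction with an alkyne as the dienophile. Turning an acyl group about its bond to the alkyne carbon can give more than one saddle point, and only one of them is given here, so its barrier is not shown to be the lowest; a check of eight reactions of amide, aldehyde, trifluoromethyl ketone and diester alkynes (b3lyp-d3bj with def2-svp, up to five starts each) found two to four, the two lowest about the same in height on six, close on two. On the left stand two molecules. One is an open chain of four carbons, C5, C2, C1 and C4, with double bonds C2-C5 and C4-C1; a methylthio group sits on C5, and C4 is a methylene end. C2-C5 is drawn trans. The other is an alkyne, C8-C9: C8 carries the carbonyl carbon of a dimethylamide group, and C9 carries a hydrogen. On the right stands one molecule with a ring of six carbons. Two new bonds close it: C4-C8 forms between the methylene end and the amide-bearing alkyne carbon, and C5-C9 forms between the sulfur-bearing carbon and the other alkyne carbon. No bond breaks. C1-C2 rises to a double bond. C4-C1 drops to a single bond. C2-C5 drops to a single bond. C8-C9, a triple bond on the left, is a double bond on the right. C5 is a stereocentre, drawn with one configuration, and bears a hydrogen beside the methylthio group. C9 stands between C5 and C8, the two ring carbons that carry the substituents.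

Each reaction energy is taken between the separate, relaxed molecules of the two sides; the two levels differ in how the energy is computed, not in the structures: the geometries are those of B3LYP-D3(BJ)/def2-SVP; all energies are electronic energies in the gas phase. This step's reaction energy reads -68.0 kcal/mol at B3LYP-D3(BJ)/def2-SVP and -59.4 kcal/mol at B3LYP-D3(BJ)/def2-TZVP: the reaction energy shifts by +8.6 kcal/mol. For this class (393 counted steps), the median shift is +7.1 kcal/mol, with eight of ten between +5.3 kcal/mol and +9.3 kcal/mol; not among those counted, this step lies inside that span. Given a further step of the class, the reaction energy at B3LYP-D3(BJ)/def2-TZVP is estimated as the one at B3LYP-D3(BJ)/def2-SVP plus 7.1 kcal/mol, usually to within 2.2 kcal/mol (how far that span reaches from its median); the margin tells how well the one level can stand in for the other in this class, not how accurate either is. This step by the rule: -68.0 kcal/mol plus 7.1 kcal/mol comes to -60.9 kcal/mol; the calculation at B3LYP-D3(BJ)/def2-TZVP has -59.4 kcal/mol, 1.5 kcal/mol away, inside the margin; the rule aside, 8.6 kcal/mol separates the value at B3LYP-D3(BJ)/def2-SVP from the value at B3LYP-D3(BJ)/def2-TZVP.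

How often such an estimate holds was counted on some computed cases of the class; for further cases it may hold less often.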